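Drawn as `O=[C:6]1[CH:7]=[CH:1][C@H:9]1c1ccco1>>O=[C:6]=[CH:7]/[CH:1]=[CH:9]\c1ccco1`, the step needs C6-C9 to break, and it joins no new pair of atoms. The four-membered ring of the reactant holds C6, C7, C1 and C9; C6 carries the carbonyl oxygen and C9 carries the furan ring. As drawn, from left to right, this step is an electrocyclic ring opening of a cyclobutenone to a vinylketene. The drawing asks for more than the one break: C6-C7 rises to a double bond, C1-C9 rises to a double bond, and C7-C1 drops to a single bond. Do these changes run with the break of C6-C9 in a single passage, or does the path pass through separate stages? How far has the ring opened at the saddle point, and how does charge sit on the two ends of the breaking bond?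

For this ring opening, along the path the bonds change in one stage. The optimised reactant has a C6-C9 distance of 1.59 Å at the reactant end of the path, and the saddle point has a C6-C9 distance of 2.15 Å at the transition state. Charges are IAO charges and bond orders are Wiberg bond orders in the IAO basis, at B3LYP-D3(BJ)/def2-SVP. The same saddle point shows C6-C9 with a bond order of 0.38 at the transition state. Around the ring, the computed structure has C6-C7 with a bond order of 1.29, C1-C9 with a bond order of 1.26 and C7-C1 with a bond order of 1.50. How far has the breaking bond come? C6-C9 has made 60% of its change in bond order. Where between reactant and product does the saddle point lie? The transition state is central.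

At the carbonyl end of the breaking bond, the calculation finds a charge of 0.38 e on C6 at the reactant end of the path and a charge of 0.41 e on C6 at the transition state. The end that bears the furan ring carries a charge of -0.18 e on C9 at the reactant end of the path and a charge of -0.24 e on C9 at the transition state.

How high is the climb to this saddle point, and where does the step end? Here the level is ωB97X-D/def2-TZVP//B3LYP-D3(BJ)/def2-SVP in the gas phase, energies are told in electronic energy and a barrier is measured from the minimum at the reactant end of the path, save where something else is named. The climb comes out as a 29.1 kcal/mol barrier at ωB97X-D/def2-TZVP//B3LYP-D3(BJ)/def2-SVP in the gas phase, in electronic energy, above the minimum at the reactant end of the path. The step closes with a -6.9 kcal/mol reaction energy at ωB97X-D/def2-TZVP//B3LYP-D3(BJ)/def2-SVP in the gas phase, in electronic energy, between the minima at the two ends of the path.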